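Same starting structures on both paths, the diene `Cl[C:6]1=[CH:3]C[CH:4]=[CH:2]1` and the thioketone `C1CC[C:7](=[S:8])CC1`; what differs is which end of the diene takes which end of C7-S8. The diene is a five-membered ring and the thioketone a six-membered ring carrying an exocyclic carbon-sulfur double bond. Reading the diene: C3 and C4 are its two termini, linked on one side by the ring methylene and on the other through C6 and C2. C6 carries the chlorine and is bonded to C3, so C3 is the terminus next to the chlorine-bearing carbon; C4 is bonded to C2, which carries hydrogen.

On the sulfur near inner substituent path, `Cl[C:6]1=[CH:3]C[CH:4]=[CH:2]1.C1CC[C:7](=[S:8])CC1>>Cl[C:6]1=[CH:2][C@H:4]2C[C@@H:3]1[S:8][C:7]21CCCCC1`, C4-C7 and C3-S8 form, putting sulfur on the terminus beside the chlorine-bearing carbon. On the sulfur far from inner substituent path, `Cl[C:6]1=[CH:3]C[CH:4]=[CH:2]1.C1CC[C:7](=[S:8])CC1>>Cl[C:6]1=[CH:2][C@H:4]2C[C@@H:3]1[C:7]1(CCCCC1)[S:8]2`, the pairing is swapped: C3-C7 and C4-S8 form, and sulfur goes onto C4. Two bonds form on each path and none is drawn as breaking. The rest of the change is drawn alike on both: C2-C6 rises to a double bond, C6-C3 and C4-C2 drop to single bonds, and C7-S8 drops to a single bond. In each product the ring methylene is a one-atom bridge between C3 and C4, and C7 and S8 make up a two-atom bridge between the same carbons. The products differ in where sulfur ends up: `Cl[C:6]1=[CH:2][C@H:4]2C[C@@H:3]1[S:8][C:7]21CCCCC1` has it on C3, `Cl[C:6]1=[CH:2][C@H:4]2C[C@@H:3]1[C:7]1(CCCCC1)[S:8]2` on C4.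

So the open questions: how long are the forming bonds on each path, how far have they come, does one of them run in front, how high is each barrier, and do the two products lie apart in reaction energy?

Pair sulfur with C3 and C7 with C4, and the optimised structure has C4-C7 at 2.25 Å and C3-S8 at 2.53 Å at the transition state of the sulfur near inner substituent path. How far have these two bonds come? One convention before any such figure: bond orders are Wiberg bond orders in the IAO basis, at B3LYP-D3(BJ)/def2-SVP. The two forming bonds have made 35% of their change in bond order on average at the transition state of the sulfur near inner substituent path. Is one bond in front of the other here? At the transition state of the sulfur near inner substituent path, C4-C7 and C3-S8 are about equally far along, with a synchronicity of 0.96 at the transition state of the sulfur near inner substituent path.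

Swap the pairing, C3 to C7 and C4 to sulfur, and the calculation finds C3-C7 at 2.23 Å and C4-S8 at 2.58 Å at the transition state of the sulfur far from inner substituent path. The two forming bonds have made 34% of their change in bond order on average, alongside a synchronicity of 0.90 at the transition state of the sulfur far from inner substituent path.

How high is each barrier? Here the level is ωB97M-V/def2-TZVP//B3LYP-D3(BJ)/def2-SVP in the gas phase, energies are told in electronic energy and a barrier is measured from the separated molecules, save where something else is named. From the sulfur near inner substituent path to the sulfur far from inner substituent path the barrier in electronic energy above the separated molecules at ωB97M-V/def2-TZVP//B3LYP-D3(BJ)/def2-SVP in the gas phase goes down by 1.1 kcal/mol, from 9.6 kcal/mol to 8.5 kcal/mol. The sulfur far from inner substituent path is favoured over the sulfur near inner substituent path, of the paths computed.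

What else sets the transition states apart? Where do they sit along their paths? The transition state is early in both paths. Do the forming bonds differ in how far they have come? The mean share of their change in bond order that the two forming bonds have made at the transition state of the sulfur near inner substituent path, 35%, and that at the transition state of the sulfur far from inner substituent path, 34%, are about the same. And in how evenly they have come? The synchronicity at the transition state of the sulfur near inner substituent path, 0.96, is larger than that at the transition state of the sulfur far from inner substituent path, 0.90.

Then the products: the reaction energy in electronic energy between the separate, relaxed molecules of the two sides at ωB97M-V/def2-TZVP//B3LYP-D3(BJ)/def2-SVP in the gas phase on the sulfur near inner substituent path, -30.0 kcal/mol, and that on the sulfur far from inner substituent path, -30.4 kcal/mol, are about the same.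

One more comparison of the two barriers, for later reference: the barrier in electronic energy above the separated molecules at B3LYP-D3(BJ)/def2-SVP in the gas phase on the sulfur far from inner substituent path, 2.1 kcal/mol, is lower than that on the sulfur near inner substituent path, 3.9 kcal/mol.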